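Take the step as drawn: `C[C:1]#[N+:7][CH-:2]/[C:4](C)=[N:6]/C1CC1>>C[c:1]1[n:7][cH:2][c:4](C)[n:6]1C1CC1`. The step drawn here, read from left to right, is a ring closure of a C-imidoyl nitrile ylide to an imidazole. In the reactant a methyl group sits on C1 and a second methyl group sits on C4. N6 carries the cyclopropyl group, and C2 carries one hydrogen and the formal negative charge. N7 carries the formal positive charge and stands between C1 and C2, triply bonded to C1 and singly bonded to C2. C2 is singly bonded to C4, and C4 is doubly bonded to N6, which makes the reactant an open chain with C1 at one end and N6 at the other. The new bond is C1-N6, which forms between those two ends. The product is a five-membered ring with two nitrogens in it, and it carries no formal charges. In a drawing of the product with localised double bonds, C2-C4 rises to a double bond and C4-N6 drops to a single bond, while C1-N7, triple in the reactant, is drawn double. Nothing was optimised in a solvent model: the gas-phase geometries are kept, and the energy in such a model is computed on them as they are; every barrier is taken from the reactant at its lowest located minimum; every barrier here is an electronic energy at B3LYP-D3(BJ)/def2-SVP. For this step the calculation gives a barrier of 2.2 kcal/mol in the gas phase and of 2.9 kcal/mol in a conductor-like polarizable continuum model of acetonitrile, and the shift is +0.7 kcal/mol. Looking at all 64 counted steps of this class, the median of the shifts is +0.9 kcal/mol, and +0.4 kcal/mol to +1.3 kcal/mol is the span of eight in ten; this step, itself counted, lies within that span. When a further step of the class is taken up, to get the barrier in the conductor-like model of acetonitrile, add 0.9 kcal/mol to the one in the gas phase; the margin that goes with the estimate is 0.5 kcal/mol (so far does the span reach from its median); such a margin leaves the continuum model's own error aside; the margin of this class is larger than half of its median shift (0.5 kcal/mol against 0.9 kcal/mol): in eight of ten counted steps the barrier shifts the same way, by +0.4 kcal/mol at one end and +1.3 kcal/mol at the other. On the present step 2.2 kcal/mol plus 0.9 kcal/mol comes out at 3.1 kcal/mol; the calculation in the conductor-like model of acetonitrile gives 2.9 kcal/mol, so that 0.2 kcal/mol lies between the two, inside the margin; without the 0.9 kcal/mol of the rule the gap is 0.7 kcal/mol.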